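The bonds to be made and broken carry the labels of this drawn step: `[C:2](=[O:6])(C)[O:4][C@:7]1([C@H:5](Cc2ccc(Cl)cc2)CCC1(C)C)Cn1ncnc1>>[OH:6][C:2](=[O:4])C.[C:7]1(C(C)(CC[C:5]=1Cc1ccc(Cl)cc1)C)Cn1ncnc1`. O6-H5 forms. O4-C7 and C5-H5 break. As drawn, the step is a loss of acetic acid from an acetate.

Now the neighbours of those bonds. The carbocycle of the reactant is a five-membered ring, and one of its carbons carries two methyl groups. C7 is bonded to that carbon, to C5, to O4 of the acetate, and to a methylene that bears the triazole ring. C5 carries H5 and a benzyl group with chlorine on its aromatic ring. Both O4 and O6 sit on C2, and O6 is the carbonyl oxygen of the acetate. It is the atom that takes H5. In the products, C2-O6 turns into a single bond, C2-O4 turns into a double bond, and C7-C5 turns into a double bond inside the ring.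

That leaves several open questions. How long is O4-C7 in the transition state? Where does H5 lie between C5 and O6? Does C5 lose its hydrogen to the same degree as C7 loses its oxygen? How much double-bond character do C2-O4 and C7-C5 show there?

For comparison, the acetate has O4-C7 measuring 1.47 Å at the path's reactant end and C5-H5 measuring 1.09 Å at the path's reactant end. Acetic acid carries O6-H5 at 0.98 Å at the end of the path. The saddle point shows lengths of 1.46 Å for O6-H5 and 2.19 Å for O4-C7 and 1.23 Å for C5-H5 at the saddle point.

Here GFN2-xTB yielded the bond orders, of Wiberg's kind. The two bonds to H5 show C5-H5 with a bond order of 0.54 at the saddle point and O6-H5 with a bond order of 0.25. The bond from C7 to the acetate shows O4-C7 with a bond order of 0.21. Around C2, the acetate shows C2-O6 with a bond order of 1.43 and C2-O4 with a bond order of 1.49. The ring bond between the two reacting carbons shows C7-C5 with a bond order of 1.31.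

How high is the climb to this structure? Throughout, gas-phase electronic energy is meant, measured from the minimum on the reactant side. The neural network potential OrbMol v2 produced both geometries and energies. The potential was trained to match ωB97M-V with def2-TZVPD. Every electronic energy carries a correction from a small network taught on similar steps at the potential's target DFT level. The step has a barrier that comes to 39.7 kcal/mol. Where does the step finish? The computation returns an energy change of -1.7 kcal/mol from start to end of the path, the products lying together as one complex. One initial conformer underlies the barrier. The electronic energies include no zero-point energy, while a hydrogen moves in this step.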